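`C[C:5](=[O:1])[CH:7]=[C:10]=[O:3].Br[C:9]#[CH:4]>>C[c:5]1[o:1][c:9](Br)[cH:4][c:10](=[O:3])[cH:7]1`

`C[C:5](=[O:1])[CH:7]=[C:10]=[O:3].FC(F)(F)[C:9]#[CH:4]>>C[c:5]1[o:1][c:9](C(F)(F)F)[cH:4][c:10](=[O:3])[cH:7]1`

One class holds both reactions shown: taken from left to right as drawn, either one is a [4+2] cycloaddition of an alpha-oxoketene with an alkyne to a 4H-pyran-4-one.

In the bromo member a bromine atom stands on C9; in the trifluoromethyl member a trifluoromethyl group stands there, and this is the one change between the two reactions. The left-hand side of each holds two molecules. One is the alpha-oxoketene, common to both members: C5 bears a methyl group, is double-bonded to O1 and singly bonded to C7, and C7 is double-bonded to C10, which is double-bonded to O3. The other is a terminal alkyne with a triple bond between C9 and C4. The right-hand side of each holds one molecule with a six-membered ring. In both members, O1-C9 forms and C10-C4 forms, and these two new bonds close the ring. No pair of atoms bonded on the left-hand side is unbonded on the right-hand side. O1-C5 drops to a single bond, C7-C10 drops to a single bond, and C5-C7 rises to a double bond, while the triple bond C9-C4 becomes a double bond. The changed group sits directly on C9, an atom whose bonds change: on the left-hand side C9 is the alkyne carbon bonded to C4, and on the right-hand side it is the ring carbon between O1 and C4.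

Only the kind of energy changes; level and medium stay B3LYP-D3(BJ)/def2-SVP and the gas phase; reactants and products keep the structures optimised at B3LYP-D3(BJ)/def2-SVP, where their harmonic frequencies are computed as well; either member's reaction energy is a difference between the separate, relaxed molecules of the two sides: right-hand side less left-hand side; a difference of 1.0 kcal/mol or less is too close to call; above that, the lower reaction energy is the more negative or less positive one; each free energy is that of ideal gases at 1 atm and 298.15 K; a product that is one molecule has less free motion than the two reactants had, and only the free energy counts that loss of entropy.

Taken in electronic energy, the reaction energy is -67.0 kcal/mol in the bromo member's case and -66.6 kcal/mol in the trifluoromethyl member's; the two differ by 0.4 kcal/mol: too close to call.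

In free energy the bromo member shows a reaction energy of -49.1 kcal/mol, the trifluoromethyl member one of -47.5 kcal/mol; the difference comes to 1.6 kcal/mol, and the lower value belongs to the bromo member.

Run the trifluoromethyl member's reaction forwards and the bromo member's backwards, on paper: the energy of that exchange is the trifluoromethyl member's reaction energy less the bromo member's.

Between electronic energy and free energy the shifts in reaction energy are +17.9 kcal/mol for the bromo member, +19.1 kcal/mol for the trifluoromethyl member: the difference goes from +0.4 kcal/mol to +1.6 kcal/mol, a change of 1.2 kcal/mol.

For 333 counted pairs from 229 reactions of the class, a pair's difference changes by a median of 0.5 kcal/mol, against 18.8 kcal/mol for a reaction energy alone, both as sizes; in eight pairs out of ten the change is 1.1 kcal/mol or less; ranking is possible in electronic energy for 217 pairs: in free energy the ranking comes out the same in 201, opposite in none, too close to call in 16; the pairs counted for the class include this pair.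

Given a further pair from this class, carry the difference in electronic energy over unchanged; eight times out of ten the difference in free energy lies within 1.1 kcal/mol of that; the lower member stays the lower in 201 of 217 pairs that can be ranked; for a single reaction energy the median shift is 18.8 kcal/mol: at least twice a difference's 0.5 kcal/mol; the accuracy of the harmonic treatment is not what these counts test.

For this pair the rule is off by 1.2 kcal/mol, a miss outside the 1.1 kcal/mol that covers eight pairs in ten; in electronic energy no lower member can be named, while in free energy the bromo member lies lower.

How often such an estimate holds was counted on some computed cases of the class; for further cases it may hold less often.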